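`COC(=O)C[c:8]1[n:7][n:1][n:5](-c2ccccc2)[n:3]1`

C8-N7 and N5-N1 are the two bonds that have to break in `COC(=O)C[c:8]1[n:7][n:1][n:5](-c2ccccc2)[n:3]1>>COC(=O)C[C:8]#[N+:3][N-:5]c1ccccc1.[N:7]#[N:1]`, while C8-N3 and N1-N7 stay in place and end as triple bonds. As drawn, from left to right, this step is a loss of dinitrogen from a 2,5-disubstituted tetrazole to a nitrile imine. The reactant, `COC(=O)C[c:8]1[n:7][n:1][n:5](-c2ccccc2)[n:3]1`, contains a five-membered ring of four nitrogen atoms and one carbon atom, C8. Going round the ring from C8, the atoms run N7, N1, N5 and N3, and N3 is bonded back to C8. N5 carries a phenyl group. C8 carries a methylene group, and that methylene group is joined to the carbonyl carbon of a methyl ester. The two substituted ring atoms, C8 and N5, are separated by N3 on one side and by the adjacent pair N7 and N1 on the other. Each bond that breaks joins a member of this pair to a substituted ring atom: C8-N7 on the side of N7, N5-N1 on the side of N1. The ester group, the methylene group and the phenyl group are drawn unchanged on both sides of the reaction. N3 keeps both of its ring neighbours, C8 and N5. Breaking C8-N7 and N5-N1 opens the ring and gives two molecules. N7 and N1 leave as dinitrogen, `[N:7]#[N:1]`, in which N1-N7 rises to a triple bond. In the open-chain product, `COC(=O)C[C:8]#[N+:3][N-:5]c1ccccc1`, C8-N3 rises to a triple bond, N3 bears a formal positive charge and N5 a formal negative charge. Both barriers are electronic energies in the gas phase, counted from the reactant at its lowest located minimum, on geometries from B3LYP-D3(BJ)/def2-SVP. This step's barrier is 46.2 kcal/mol at M06-2X/def2-TZVP and 47.4 kcal/mol at ωB97M-V/def2-TZVP: it moves by +1.2 kcal/mol. The class's own record, 125 steps computed alike: a median move of +1.2 kcal/mol, eight of ten from +0.7 kcal/mol to +1.9 kcal/mol: this step lies inside that span. For a next step of this class computed alike: add the class's median to the barrier at M06-2X/def2-TZVP and allow for 0.7 kcal/mol: so near the sum came to the barrier at ωB97M-V/def2-TZVP in eight of ten or more of these steps. For this step the sum is 47.4 kcal/mol and the barrier at ωB97M-V/def2-TZVP 47.4 kcal/mol: 0.0 kcal/mol apart, within the allowance.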